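Look at what sits on the reacting atoms before anything else. In `Br[C:3]#[N+:8][O-:9]` the carbon C3 carries a bromine, and the chain runs on through N8 to O9, with a formal plus on N8 and a formal minus on O9. In `CO/[CH:4]=[CH:1]/C=O` the atom C4 bears a methoxy group and C1 bears an aldehyde group. What has to happen to reach `CO[C@H:4]1[O:9][N:8]=[C:3](Br)[C@@H:1]1C=O`? C3-C1 forms and O9-C4 forms, and the reacting atoms make a ring of five atoms at the saddle point, on the path where the aldehyde's carbonyl group is s-cis to the reacting double bond.

How high would you put the climb from the drawing alone? The forecaster reasoned that the methoxy group pushes electron density through the double bond onto C1. It reasoned that C1 would then suit the carbon end of the bromonitrile oxide, and that O9 would suit C4. With the partners paired this way, the barrier was expected to be that of an ordinary cycloaddition of this type with matched electronics. On the energy released, the forecaster argued that two new sigma bonds bought with two pi bonds should pay off strongly. It also thought that the methoxy and aldehyde groups would give up their conjugation with the alkene, so that the release should come out smaller than for a bare alkene.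

Now a convention: unless something else is named, an energy here is an electronic energy at ωB97M-V/def2-TZVP on geometries from B3LYP-D3(BJ)/def2-SVP in the gas phase, and a barrier is counted from the separated molecules. For this saddle point you then find an 11.1 kcal/mol barrier in electronic energy above the separated molecules at ωB97M-V/def2-TZVP//B3LYP-D3(BJ)/def2-SVP in the gas phase. On the height of the climb, the blind forecast of 10.5 kcal/mol for the barrier in electronic energy above the separated molecules at ωB97M-V/def2-TZVP//B3LYP-D3(BJ)/def2-SVP in the gas phase was 0.6 kcal/mol too low, which counts as a hit. The blind forecast of -42.0 kcal/mol for the reaction energy in electronic energy between the separate, relaxed molecules of the two sides at ωB97M-V/def2-TZVP//B3LYP-D3(BJ)/def2-SVP in the gas phase was 10.8 kcal/mol too high.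

Which other numbers belong to the same saddle point? Walk through the kinds of energy. With zero-point energy you get an 11.3 kcal/mol barrier in electronic energy with zero-point energy above the separated molecules at ωB97M-V/def2-TZVP//B3LYP-D3(BJ)/def2-SVP in the gas phase. The enthalpy version is a 10.7 kcal/mol barrier in enthalpy above the separated molecules at ωB97M-V/def2-TZVP//B3LYP-D3(BJ)/def2-SVP in the gas phase. Next comes a 22.9 kcal/mol barrier in free energy (harmonic, 1 atm) above the separated molecules at ωB97M-V/def2-TZVP//B3LYP-D3(BJ)/def2-SVP in the gas phase. What is the treatment of low modes after Grimme? Each vibration's entropy is placed between that of a harmonic oscillator and that of a free rotor, closer to the rotor the softer the vibration, while zero-point energy and enthalpy stay harmonic. With it the calculation has a 23.0 kcal/mol barrier in free energy (low modes after Grimme, 1 atm) above the separated molecules at ωB97M-V/def2-TZVP//B3LYP-D3(BJ)/def2-SVP in the gas phase. Change the standard state and you read a 21.1 kcal/mol barrier in free energy (low modes after Grimme, 1 M) above the separated molecules at ωB97M-V/def2-TZVP//B3LYP-D3(BJ)/def2-SVP in the gas phase.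

What do other levels make of the same geometries? Side by side, keeping the structures of the saddle point and of the minima on both sides as B3LYP-D3(BJ)/def2-SVP gave them, the barrier in electronic energy above the separated molecules in the gas phase is 5.7 kcal/mol at B3LYP-D3(BJ)/def2-SVP, 10.1 kcal/mol at B3LYP/6-31G(d), 6.8 kcal/mol at PBE0-D3(BJ)/def2-SVP, 9.3 kcal/mol at PBE0-D3(BJ)/def2-TZVP and 11.1 kcal/mol at ωB97M-V/def2-TZVP. Last, the surroundings: going from the gas phase to the SMD (solvation model based on density) continuum model of toluene at B3LYP-D3(BJ)/def2-SVP, in electronic energy, raises the barrier, counted from the separated molecules, by 1.2 kcal/mol. And for the other solvent, going from the gas phase to the SMD (solvation model based on density) continuum model of acetonitrile at B3LYP-D3(BJ)/def2-SVP, in electronic energy, raises the barrier, counted from the separated molecules, by 1.7 kcal/mol.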